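Four bonds are at stake in `CO[C:5]1=[CH:9][C@H:6](OC(C)=O)[C:1]1=O>>CO[C:5](/[CH:9]=[CH:6]\OC(C)=O)=[C:1]=O`: C1-C6, C1-C5, C9-C6 and C5-C9. All four lie in the ring of the reactant, and no partner enters or leaves, so the step is an isomerisation. The reactant `CO[C:5]1=[CH:9][C@H:6](OC(C)=O)[C:1]1=O` is a four-membered ring, a cyclobutenone, and reading around it gives the roles of the atoms. C1 is the carbonyl carbon. C5 is bonded to C1, carries the methoxy group and is joined by a double bond to C9, which carries one hydrogen. C6 carries one hydrogen and the acetoxy group, is a stereocentre as drawn, and closes the ring back to C1.

The step forms no bond between atoms that were unbonded. C1-C6 breaks, and that single cut turns the ring into an open chain running from C6 through C9 and C5 to C1 and its oxygen. The three remaining changes are then changes of order. C1-C5 rises to a double bond, so C1 carries two double bonds, one to C5 and one to oxygen: this is the ketene unit of the product. C5-C9 drops to a single bond. C9-C6 rises to a double bond. Around these atoms the reactant draws two double bonds, C5-C9 and the carbonyl, and the product draws three; the third is paid for by the two electrons of the broken C1-C6.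

The product `CO[C:5](=[C:1]=O)/[CH:9]=[CH:6]\OC(C)=O` keeps the methoxy group on C5 and the acetoxy group on C6, and both groups pass through the step intact as drawn. C6 is no longer a stereocentre. As drawn, C5 and the acetoxy oxygen stand on the same side of C9-C6.

How high is the barrier to this opening?

Each number in a solvent rests on single points at the gas-phase geometries, in electronic energy at B3LYP-D3(BJ)/def2-SVP, and is set against the gas phase; the barrier is counted from the minimum at the reactant end of the path; up to 0.5 kcal/mol counts as about the same. For this opening, the calculation arrives at a barrier of 37.4 kcal/mol in the gas phase. For acetonitrile, the conductor-like model raises the barrier by 0.5 kcal/mol; SMD raises it by 1.1 kcal/mol: the first counts as about the same as in the gas phase. For toluene, the conductor-like model raises the barrier by 0.3 kcal/mol; SMD raises it by 0.9 kcal/mol: the first counts as about the same as in the gas phase. Between the two solvents in the conductor-like model the barrier differs by 0.2 kcal/mol, which counts as about the same. The charges are IAO charges. The labelled atoms are C1, C5, C6 and C9, the ring atoms of the reactant as drawn: at them C1-C6 breaks, C1-C5 and C9-C6 each rise to a double bond, and C5-C9 drops to a single bond. Signs aside, the labelled atoms bear 0.12 e less charge at the transition state than at the reactant end of the path. In every 100 steps computed alike whose labelled atoms bear over 0.10 e less charge, signs aside, at the transition state, acetonitrile in the conductor-like model lowers the barrier in 31, raises it in 34 and leaves it about the same in 35: this step belongs to the 35 with about the same barrier; in SMD acetonitrile raises this step's barrier.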